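What stands on and around the reacting atoms? The reactant `CC1(C)[N:8](C)[CH2:1]1` is a ring of three atoms: the nitrogen N8, the carbon C1 and a second ring carbon. N8 bears a methyl group. C1 bears hydrogens only, among them H1. The second ring carbon bears two methyl groups. C1 and N8 are directly bonded to each other in the ring.

What has to happen? In the product `CC1(C)[NH+:8](C)[CH-:1]1` the former H1 sits on N8, which is now drawn with a positive formal charge, while C1 is drawn with a negative one. So C1-H1 breaks and N8-H1 forms, and H1 moves from one atom to its direct neighbour. The three reacting atoms C1, H1 and N8 make up a ring of three at the transition state.

What would somebody expect who sees only these drawings? The forecaster reasoned that a product with separated charges should get no help from any surroundings, and that the negative carbon should have no group beside it to take up the charge, only the ring and the neighbouring positive nitrogen. The two methyl groups on the other ring carbon were expected to do nothing useful for it, and the methyl group on the nitrogen was expected to help the transfer only a little. From this the forecaster expected the product to lie high above the reactant.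

What did that imply for the saddle point? The forecaster pictured the hydrogen bridging two atoms that are themselves bonded, an arrangement it expected to be tight and poor in orbital overlap, and therefore costly. With the product expected to lie high, the transition state should look like the product: the bond from carbon to hydrogen should be clearly stretched, and the bond from nitrogen to hydrogen should be nearer its final length. The barrier was expected to be high on both counts, the cramped geometry and the cost of the charged product.

How does the calculated path run? With geometries from B3LYP-D3(BJ)/def2-SVP in the gas phase, the path runs in one stage. The saddle point has a single imaginary frequency of 1172i cm-1.

Where is the hydrogen at that point? The calculation gives N8-H1 at 1.16 Å and C1-H1 at 1.40 Å at the transition state. For reference, this level gives C1-H1 measuring 1.10 Å at the reactant end of the path and N8-H1 measuring 1.02 Å at the product end of the path.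

What do the bond orders say? At this level the Wiberg bond order (IAO basis) of N8-H1 at the transition state, 0.53, is larger than that of C1-H1, 0.37. The same analysis gives a mean progress of 60% over the two forming and breaking bonds (by Wiberg bond order) at the transition state.

How do the charges respond? The carbon starts with C1 carrying an IAO charge of -0.18 e at the reactant end of the path, and the saddle point shows C1 carrying an IAO charge of -0.38 e at the transition state. For the nitrogen the calculation gives N8 carrying an IAO charge of -0.28 e at the reactant end of the path and then N8 carrying an IAO charge of -0.27 e at the transition state.

What does the step cost? Energies are taken at B3LYP/def2-SVP on these geometries in the gas phase. This level gives a barrier of 68.5 kcal/mol in electronic energy above the minimum at the reactant end of the path at B3LYP/def2-SVP//B3LYP-D3(BJ)/def2-SVP in the gas phase, and across the whole step it gives a reaction energy of 52.4 kcal/mol in electronic energy between the minima at the two ends of the path at B3LYP/def2-SVP//B3LYP-D3(BJ)/def2-SVP in the gas phase.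

What became of the guesses? On the breaking bond: the blind forecast of 1.40 Å for C1-H1 at the transition state came out exactly right, which counts as a hit. On the forming bond: the forecast of 1.28 Å for N8-H1 came out 0.12 Å too long, which counts as a hit. On the look of the saddle point: the blind forecast that the transition state would be late holds: the transition state is late. On the energy: the blind forecast of 55.0 kcal/mol for the barrier in electronic energy above the minimum at the reactant end of the path at B3LYP/def2-SVP//B3LYP-D3(BJ)/def2-SVP in the gas phase came out 13.5 kcal/mol too low.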